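Let us begin with what we have drawn on the board: `CC[N+:1](=[CH2:7])[O-:3].C/[CH:6]=[CH:5]/C(F)(F)F>>CC[N:1]1[CH2:7][C@H:5](C(F)(F)F)[C@@H:6](C)[O:3]1`. On the left, N1 carries an ethyl group and the formal positive charge. It is double-bonded to C7, a methylene end with two hydrogens, and single-bonded to O3, which bears the formal negative charge. In the alkene, C5 carries the trifluoromethyl group and C6 the methyl group, and each of the two keeps one hydrogen. On the right we see C7-C5 and O3-C6 as new bonds, so a five-membered ring closes through N1, C7, C5, C6 and O3. C7-N1 and C5-C6 each drop to a single bond.

As drawn, from left to right, this step is a 1,3-dipolar cycloaddition of a nitrone to an alkene.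

The saddle point we are discussing is the endo one, and in it the reacting atoms form a ring of five atoms. We optimised that saddle point and the minima on both sides at B3LYP-D3(BJ)/def2-SVP, and every other level we use is a single point on those structures. So we have open questions. How high is the barrier at the level of the optimisation? What do B3LYP/def2-SVP and M06-2X/6-31G(d) give on the structures we already hold?

Unless something else is named, barriers are counted from the separated molecules and given in electronic energy, in the gas phase, at B3LYP-D3(BJ)/def2-SVP. Starting from the two reactants, we face a 5.7 kcal/mol barrier in electronic energy above the separated molecules at B3LYP-D3(BJ)/def2-SVP in the gas phase. The first single point brings a 13.7 kcal/mol barrier in electronic energy above the separated molecules at B3LYP/def2-SVP//B3LYP-D3(BJ)/def2-SVP in the gas phase. The second one brings a 6.4 kcal/mol barrier in electronic energy above the separated molecules at M06-2X/6-31G(d)//B3LYP-D3(BJ)/def2-SVP in the gas phase.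

Now the other end of the path: how much energy lies between the two reactants and `CCN1C[C@H](C(F)(F)F)[C@@H](C)O1`? The level of the optimisation has a reaction energy that comes to -33.0 kcal/mol in electronic energy between the separate, relaxed molecules of the two sides at B3LYP-D3(BJ)/def2-SVP in the gas phase. Our first single point has a reaction energy that comes to -25.7 kcal/mol in electronic energy between the separate, relaxed molecules of the two sides at B3LYP/def2-SVP//B3LYP-D3(BJ)/def2-SVP in the gas phase. Our second has a reaction energy that comes to -43.2 kcal/mol in electronic energy between the separate, relaxed molecules of the two sides at M06-2X/6-31G(d)//B3LYP-D3(BJ)/def2-SVP in the gas phase.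

Back to the barrier, then. How far does each single point stand from the level of the optimisation? For the first, with B3LYP-D3(BJ)/def2-SVP as the reference, B3LYP/def2-SVP//B3LYP-D3(BJ)/def2-SVP gives a barrier, counted from the separated molecules, that is 8.0 kcal/mol higher, in electronic energy in the gas phase. For the second, with B3LYP-D3(BJ)/def2-SVP as the reference, M06-2X/6-31G(d)//B3LYP-D3(BJ)/def2-SVP moves the barrier, counted from the separated molecules, by no more than 0.7 kcal/mol, in electronic energy in the gas phase: the two values count as about the same. Endo and exo go by the alkene's methyl group here, and not by its trifluoromethyl group. Outside that comparison, ωB97M-V/def2-TZVP, which benchmarks usually find more accurate, gives this step a barrier of 11.1 kcal/mol and a reaction energy of -35.8 kcal/mol on the same geometries.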